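Two benzene rings joined by a single bond: that is the first thing I see in `[C@@H]1(OC)CCC(=O)c2[c:5]([c:6](-[c:3]3[c:8]([OH:7])c4c([C@@H](OC)CCC4=O)c([cH:1]3)O)[cH:4]c(c12)O)O`, compound P. Each benzene ring also shares an edge with a saturated carbocycle, which carries a ketone and a methoxy group. I walk round both halves and find the same pattern, atom for atom. Then I look at `[cH:15]1cc(c[c:18]([c:14]1-[c:13]1[cH:17]cc(c[c:9]1[CH3:12])O)[OH:11])CCc1ccccc1`, compound Q. Again I find two benzene rings joined by a single bond, and this time neither has a fused partner. One ring has a hydroxy group opposite C13. The other has a chain of two methylene groups opposite C14, and that chain ends in a phenyl ring. The step, each time, is the passage of two joined aromatic rings through a common plane. I want geometry and energy for that turn, and I take both from one source. Coordinates and energies were computed with OrbMol v2, a neural network potential. Around C3-C6 of compound P, C1 bears a hydrogen, C8 bears a hydroxy group, C4 bears a hydrogen and C5 bears a hydroxy group. Around C13-C14 of compound Q, C18 bears a hydroxy group, C15 bears a hydrogen, C9 bears a methyl group and C17 bears a hydrogen. Now I compare the flanks. Each axis has a hydrogen on one flanking carbon of each ring. Each axis also has a hydroxy group on one flanking carbon. The odd place is the last flank: a hydroxy group in compound P, a methyl group in compound Q. I note the far parts too: fused carbocycles in the first drawing, a phenyl-tipped chain in the second. The molecules differ in more than the groups beside the axis. I take compound P first. At the saddle point C8 of compound P faces C4 and C1 faces C5. The angle between the two ring planes of compound P reads 0° in the transition state, against about 50° in the form it leaves and about 50° in the form it reaches. O7 is the hydroxy oxygen on C8, and H4 sits on C4. Where C8 of compound P passes C4, the nearest approach is O7···H4 at 1.92 Å. What does this passage cost? Values are gas-phase electronic energy, measured from the starting form. I read a climb of 5.8 kcal/mol to the saddle point for compound P. One starting conformer of each molecule was followed. End minus start of compound P comes to 0.0 kcal/mol, and the two count as level. The potential approximates ωB97M-V/def2-TZVPD. Now I turn to the second drawing. Going through the plane brings C9 of compound Q past C15 and C17 past C18. In the form it leaves the twist of one ring against the other of compound Q is about 70°, at the transition state 0°, in the form it reaches about 65°. The dihedral angle C9-C13-C14-C18 of compound Q is 180° at the saddle. H12 belongs to the methyl group on C9, and H15 sits on C15. Where C9 of compound Q passes C15, the nearest approach is H12···H15 at 1.92 Å. H17 sits on C17, and O11 is the hydroxy oxygen on C18. On the edge where C17 of compound Q faces C18, the closest contact at the saddle point is H17···O11 at 1.93 Å. The angle C13-C14-C18 of compound Q reads 125° at the saddle, against 122° in the form it leaves and 121° in the form it reaches. At the transition state C13-C14 of compound Q comes to 1.51 Å; it is 1.49 Å in the form it leaves and 1.49 Å in the form it reaches. I write down a barrier of 13.1 kcal/mol for compound Q, and a barrier of 11.9 kcal/mol for the way back of compound Q stands beside it. The step of compound Q ends 1.2 kcal/mol above its start. Each molecule has one located transition state here, and more may exist. Which molecule has the higher barrier? Compound Q has the higher barrier, 7.3 kcal/mol above that of compound P.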